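`O=c1o[cH:7][cH:5][cH:3][c:8]1C(F)(F)F.[CH:9]#[CH:4]>>O=C1O[C@H:7]2[CH:5]=[CH:3][C@:8]1(C(F)(F)F)[CH:9]=[CH:4]2`

`O=c1o[cH:7][cH:5][cH:3][c:8]1C(F)(F)F.CO[C:4]#[CH:9]>>CO[C:4]1=[CH:9][C@@:8]2(C(F)(F)F)C(=O)O[C@@H:7]1[CH:5]=[CH:3]2`

Taken from left to right as drawn, the one reaction is a Diels-Alder reaction of a 2-pyrone with an alkyne and so is the other.

What stays the same in the hydrogen member and the methoxy member is the pyrone on the left-hand side: a ring closed through a carbonyl carbon and a ring oxygen, running from C7 on that oxygen through C5 and C3 to C8, which bears the trifluoromethyl group and is bonded to the carbonyl carbon. Its partner on the left-hand side is an alkyne, with C9 and C4 as the two ends of the triple bond. The right-hand side of each reaction is a single bicyclic molecule. C7 and C8 are its bridgeheads, linked by three bridges: the ring oxygen with the carbonyl carbon, C5 with C3, and C4 with C9. In both members, two bonds are new on the right-hand side: C8-C9 forms, and C7-C4 forms. No connection between two atoms is gone. The triple bond C9-C4 drops to a double bond, C8-C3 and C5-C7 each drop to a single bond, and C3-C5 rises to a double bond. The one changed group stands on C4. There, the hydrogen member has a hydrogen atom and the methoxy member has a methoxy group, bound through its oxygen. On the left-hand side, C4 is an end of the triple bond; on the right-hand side, it holds the new bond to C7 and the double bond to C9. On either side, the group sits on an atom whose bonds change.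

Reactants and products keep the structures optimised at B3LYP-D3(BJ)/def2-SVP, at whichever level their energy is computed; what is compared throughout is the electronic reaction energy in the gas phase; reaction energies are ranked with their signs, the more negative being the lower, and not ranked at 1.0 kcal/mol or less apart; right-hand side less left-hand side, taken between the separate, relaxed molecules of the two sides: that is either member's reaction energy.

At M06-2X/def2-TZVP the hydrogen member shows a reaction energy of -36.8 kcal/mol, the methoxy member one of -45.8 kcal/mol, so that the methoxy member lies 9.0 kcal/mol lower.

At ωB97M-V/def2-TZVP the reaction energy of the hydrogen member is -40.6 kcal/mol and that of the methoxy member -50.8 kcal/mol; the difference comes to 10.2 kcal/mol, and the lower value belongs to the methoxy member.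

Subtracting the hydrogen member's reaction energy from the methoxy member's gives the energy of a formal exchange: the methoxy member's reaction forwards, the hydrogen member's backwards.

From M06-2X/def2-TZVP to ωB97M-V/def2-TZVP, -3.8 kcal/mol is the shift of the hydrogen member's reaction energy and -5.0 kcal/mol that of the methoxy member's; the difference between the two changes by 1.2 kcal/mol, from -9.0 kcal/mol to -10.2 kcal/mol.

In this class, where 533 pairs of 315 reactions are counted, a pair's difference changes by a median of 0.5 kcal/mol, against 4.8 kcal/mol for a reaction energy alone, both as sizes; in eight pairs out of ten the change is 0.8 kcal/mol or less; 421 pairs can be ranked at M06-2X/def2-TZVP, and at ωB97M-V/def2-TZVP the ranking is unchanged in 389, reversed in none and lost, as too close, in 32; that count includes this pair.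

In the case of one more pair from this class, carry the difference at M06-2X/def2-TZVP over unchanged; eight times out of ten the difference at ωB97M-V/def2-TZVP lies within 0.8 kcal/mol of that; in 389 of the 421 ranked pairs the lower member stays the same; single reaction energies are shifted at least twice as much, 4.8 kcal/mol against 0.5 kcal/mol in the median; the 0.8 kcal/mol reflects how the differences scatter, not how accurate either level is.

For this pair the rule is off by 1.2 kcal/mol, a miss outside the 0.8 kcal/mol that covers eight pairs in ten; at M06-2X/def2-TZVP as at ωB97M-V/def2-TZVP, the lower reaction energy belongs to the methoxy member.

How often such an estimate holds was counted on some computed cases of the class; for further cases it may hold less often.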